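Let us start with what the board shows us. Our two molecules are `[CH2:4]=[N+:2]([O-:6])CC(=O)OC` and `[CH:9]#[C:3]c1ccccc1F`. The nitrone has three atoms to watch: N2 in the middle with a formal plus charge, O6 with a formal minus charge, and C4, a bare methylene end. The group on N2 is a methylene that bears the methyl ester group, one atom away from the reacting framework. On the alkyne, C3 carries the aryl ring, with a fluorine ortho to the triple bond, and C9 carries a hydrogen.

Two orientations are open to this pair. With C4 on C9 we get `COC(=O)C[N+:2](=[CH2:4])[O-:6].Fc1ccccc1[C:3]#[CH:9]>>COC(=O)C[N:2]1[CH2:4][CH:9]=[C:3](c2ccccc2F)[O:6]1`: C4-C9 forms, O6-C3 forms, and the aryl-bearing carbon ends up bonded to oxygen. We call this the substituted carbon at oxygen path. With C4 on C3 we get `COC(=O)C[N+:2](=[CH2:4])[O-:6].Fc1ccccc1[C:3]#[CH:9]>>COC(=O)C[N:2]1[CH2:4][C:3](c2ccccc2F)=[CH:9][O:6]1`: C4-C3 forms, O6-C9 forms, and the aryl-bearing carbon ends up bonded to carbon. That is the substituted carbon at carbon path. Each drawn product is a five-membered ring of N2, C4, C3, C9 and O6, and in both drawings C4-N2 drops to a single bond and C3-C9 drops to a double bond.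

What should we expect from the structures alone? The forecaster reasoned that the ester-bearing group would draw density from the nitrone and lower its acceptor orbital. It reasoned that the main interaction would then run from the filled orbital of the alkyne to the empty orbital of the nitrone. The forecaster thought that the filled orbital would have its larger lobe on C9, and it thought that the empty orbital would be larger on C4 than on O6. Matching large lobe with large lobe should join C4 to C9 and O6 to C3. The forecaster argued that positive character developing at C3 would be stabilized by the aryl ring and the adjacent oxygen, whereas it thought that the aryl group beside the bare methylene would gain little. The forecaster expected that the substituted carbon at oxygen path would have the lower barrier, and it expected a clear gap between the two.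

What follows is electronic energy at ωB97M-V/def2-TZVP on geometries from B3LYP-D3(BJ)/def2-SVP in the gas phase, with each barrier counted from the separated molecules, wherever nothing else is named. The blind forecast that the substituted carbon at oxygen path would have the lower barrier holds: the barrier in electronic energy above the separated molecules at ωB97M-V/def2-TZVP//B3LYP-D3(BJ)/def2-SVP in the gas phase on the substituted carbon at carbon path, 11.1 kcal/mol, is higher than that on the substituted carbon at oxygen path, 8.9 kcal/mol. As for the size of the gap, the blind forecast of 2.0 kcal/mol for the gap by which the substituted carbon at oxygen path would lie below the other, both barriers taken in electronic energy above the separated molecules at ωB97M-V/def2-TZVP//B3LYP-D3(BJ)/def2-SVP in the gas phase, came out 0.2 kcal/mol too small, which counts as a hit.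

With those barriers on the board, we can walk each path to its saddle point and ask how far the new bonds have come. Bond orders are Wiberg bond orders in the IAO basis and charges are IAO charges, at B3LYP-D3(BJ)/def2-SVP. The transition state is early in both paths. Look at the forming bonds on one side of the fork: C4-C9 has covered 33% of the way to its product bond order at the transition state of the substituted carbon at oxygen path, and O6-C3 has covered 24% of the way to its product bond order. Across the fork, C4-C3 has covered 30% of the way to its product bond order at the transition state of the substituted carbon at carbon path, and O6-C9 has covered 29% of the way to its product bond order. Put in terms of the pair, at the transition state of the substituted carbon at carbon path, C4-C3 and O6-C9 are about equally far along.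

Now we can close the comparison of the two saddle points: the substituted carbon at oxygen path is favoured over the substituted carbon at carbon path, of the paths computed, and the barrier in electronic energy above the separated molecules at ωB97M-V/def2-TZVP//B3LYP-D3(BJ)/def2-SVP in the gas phase of the substituted carbon at oxygen path lies 2.2 kcal/mol below that of the substituted carbon at carbon path.

What do the reacting atoms carry at these two points? At the nitrone end, the charge on C4 at the transition state of the substituted carbon at carbon path, -0.19 e, and that at the transition state of the substituted carbon at oxygen path, -0.19 e, are about the same. At the oxygen, the charge on O6 at the transition state of the substituted carbon at oxygen path, -0.45 e, is more negative than that at the transition state of the substituted carbon at carbon path, -0.42 e. At the alkyne ends, the substituted carbon at oxygen path shows C9 with a charge of -0.24 e at the transition state of the substituted carbon at oxygen path and C3 with a charge of 0.00 e. The substituted carbon at carbon path shows C3 with a charge of -0.10 e at the transition state of the substituted carbon at carbon path and C9 with a charge of -0.14 e.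

The two rings come next: the reaction energy in electronic energy between the separate, relaxed molecules of the two sides at ωB97M-V/def2-TZVP//B3LYP-D3(BJ)/def2-SVP in the gas phase on the substituted carbon at carbon path, -55.1 kcal/mol, is higher than that on the substituted carbon at oxygen path, -56.3 kcal/mol. One closing look at the barriers, from the energies of the geometry optimisations: the barrier in electronic energy above the separated molecules at B3LYP-D3(BJ)/def2-SVP in the gas phase on the substituted carbon at carbon path, 4.8 kcal/mol, is higher than that on the substituted carbon at oxygen path, 2.5 kcal/mol.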